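`[H]/N=[CH:1]\[CH2:8][C:2](N)=[C:7](C)C>>[H]/N=[CH:1]\[C:7](C)(C)[C:2](N)=[CH2:8]` Of the bond between the imine carbon and the methylene carbon and the bond between the imine carbon and the dimethyl-substituted alkene carbon, which has come furthest at the transition state? As drawn, the reactant `[H]/N=[CH:1]\[CH2:8][C:2](N)=[C:7](C)C` is an imine whose carbon is joined through a methylene group to an amino-substituted alkene with two methyl groups at its end. The product `[H]/N=[CH:1]\[C:7](C)(C)[C:2](N)=[CH2:8]` holds the imine carbon on the dimethyl-substituted carbon, beside an amino-substituted alkene with a methylene end. C7-C1 forms and C8-C1 breaks.

Reactant end of the path, transition state, product end: in that order, the Wiberg orders (IAO basis, at B3LYP-D3(BJ)/def2-SVP) of the bonds that change: C7-C1 0.02, 0.41, 0.96; C8-C1 0.99, 0.44, 0.02; C8-C2 1.01, 1.19, 1.81; C2-C7 1.73, 1.16, 0.97. C8-C1 joins the methylene carbon to the imine carbon, C7-C1 joins the imine carbon to the carbon with the two methyl groups, and among the bonds that form or break the one furthest along at the transition state is C8-C1, which breaks, at 57% of its change in bond order; the one least far along is C7-C1, which forms, at 41%. C8-C1 makes up 54% of the stretching of the two forming and breaking bonds in the transition state's imaginary mode (737i cm-1): the largest share.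

Atom by atom, the IAO charge, at B3LYP-D3(BJ)/def2-SVP, in e at the reactant end of the path, the transition state, the product end: C1 0.05, 0.09, 0.04; C8 -0.28, -0.41, -0.40; C2 0.09, 0.20, 0.12; C7 -0.06, -0.07, 0.01. C8 is the methylene carbon of the reactant, set between the imine carbon and the amino-bearing carbon, and it is the methylene end of the alkene in the product; the largest shift toward negative charge among the labelled atoms on the way to the transition state is C8's: 0.13 e. C2 is the carbon that bears the amino group, with the methylene carbon on one side and the dimethyl-substituted carbon on the other; among the labelled atoms C2 has become more positive by 0.11 e on the way to the transition state, more than any other. Added up over the changing bonds that end at one atom, the Wiberg orders at the reactant end of the path, at the transition state and at the product end come to: C8 (C8-C1 and C8-C2): 2.00, 1.63, 1.83, lowest at the transition state; C2 (C8-C2 and C2-C7): 2.74, 2.35, 2.78, lowest at the transition state.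

The reacting atoms form a ring of four atoms at the transition state. For the passage of the imine carbon C1 through this ring the calculation gives a barrier of 66.0 kcal/mol in electronic energy above the minimum at the reactant end of the path at ωB97M-V/def2-TZVP//B3LYP-D3(BJ)/def2-SVP in the gas phase.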